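The hydrogen member: `O=[C:2]1[C@H:5]2[CH:9]=[C:3](F)[C@@H:6]([O:8]1)[CH:7]=[CH:1]2>>O=[C:2]=[O:8].F[c:3]1[cH:9][cH:5][cH:1][cH:7][cH:6]1`. The 2-thienyl member: `O=[C:2]1[C@H:5]2[CH:9]=[C:3](F)[C@@H:6]([O:8]1)[C:7](c1cccs1)=[CH:1]2>>O=[C:2]=[O:8].F[c:3]1[cH:9][cH:5][cH:1][c:7](-c2cccs2)[cH:6]1`. The two reactions drawn here belong to one class: read from left to right, each is a retro-Diels-Alder loss of carbon dioxide from the bicyclic adduct of a 2-pyrone and an alkyne.

The single change between the two structures stands on C7: the hydrogen member has a hydrogen there, and the 2-thienyl member has a thiophene ring, joined through the ring carbon next to its sulfur. The rest of the drawing is common to both. Each reactant is a bicyclic lactone in which two bridgehead carbons are linked by three bridges of two atoms each. In the labels, the bridgeheads are C5 and C6. One bridge is the ester unit, with the carbonyl carbon C2 on C5 and the ring oxygen O8 on C6. The second bridge is the double bond between C9 and C3, with C9 on C5 and C3, which bears the fluorine, on C6. The third is the double bond between C7 and C1, with C7 on C6 and C1 on C5. Two bonds break, C5-C2 and C6-O8, and none forms. The varied group stands on an atom that keeps all its drawn neighbours: C7 is bonded directly to C6, an end of the breaking C6-O8, and to C1, which is bonded to C5. The ester unit leaves as carbon dioxide, in which O8-C2 rises to a double bond. The six carbons that remain make a benzene ring: fluorobenzene for the hydrogen member, and for the 2-thienyl member a fluorobenzene with the thiophene ring on C7, where C6 stands between C3 and C7.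

A gap is called only where it is larger than 1.0 kcal/mol; both members' barriers are counted from the reactant at its lowest located minimum; one set of geometries, from the gas phase, serves both media; all barriers here are electronic energies from one level, B3LYP-D3(BJ)/def2-SVP. In the gas phase one finds a barrier of 15.0 kcal/mol for the hydrogen member and of 16.9 kcal/mol for the 2-thienyl member; the gap is 1.9 kcal/mol, and the lower barrier is the hydrogen member's. For the hydrogen member the barrier in a conductor-like polarizable continuum model of toluene is 14.4 kcal/mol, for the 2-thienyl member it is 16.4 kcal/mol: the hydrogen member has the lower barrier, by 2.0 kcal/mol. The hydrogen member's barrier moves by -0.6 kcal/mol from the gas phase to the conductor-like model of toluene, the 2-thienyl member's by -0.5 kcal/mol: the gap (the 2-thienyl member's barrier less the hydrogen member's) goes from +1.9 kcal/mol to +2.0 kcal/mol and so moves by 0.1 kcal/mol. With 329 pairs of 247 reactions of this class counted, by size, the median move is 0.5 kcal/mol for a barrier and 0.2 kcal/mol for a gap, and eight gaps of ten move by 0.4 kcal/mol or less; of the 129 pairs with a called gap in the gas phase the order is the same in the conductor-like model of toluene for 115, the other way round for none and too close to call for 14; the class's count takes in this pair too. As for a further pair of this class, take the gap in the gas phase as the estimate of the gap in the conductor-like model of toluene, usually to within 0.4 kcal/mol; the barriers themselves move at least twice as far: 0.5 kcal/mol in the median against 0.2 kcal/mol; how true the continuum model is lies outside these numbers. This pair's gap moves by 0.1 kcal/mol, within the allowance of 0.4 kcal/mol; the hydrogen member has the lower barrier in the gas phase and in the conductor-like model of toluene alike: the order holds.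

How often such an estimate holds was counted on some computed cases of the class; for further cases it may hold less often.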